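What does the path of the step `COC(=O)C[C:1]1=[CH:2][CH2:5][C:8]1=O>>COC(=O)C[C:1]([CH:2]=[CH2:5])=[C:8]=O` look like from one end to the other, and where on it does the transition state lie?

The four-membered ring of the reactant holds C1, C2, C5 and C8. C8 carries the ring carbonyl oxygen and is bonded to both C1 and C5. C1 carries a methylene group, and that methylene bears the methyl ester group. C2 carries one hydrogen and C5 carries two, so C5 is a methylene end of the ring with no further group on it. The double bond of the ring lies between C1 and C2 as drawn. Across the arrow, C8-C5 breaks, C8-C1 rises to a double bond, C2-C5 rises to a double bond, and C1-C2 drops to a single bond. No bond forms.

The step drawn here, read from left to right, is an electrocyclic ring opening of a cyclobutenone to a vinylketene.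

From these structures alone, the forecaster reasoned that a single transition state should carry all of these changes, since no hydrogen migrates and no new bond forms. It thought that the methylene should insulate the ester group from the ring, and that the ring carbonyl at C8 should drive the opening. It reasoned that a ketene beside a terminal alkene should be no low-energy arrangement. It concluded that the two ends should lie close in energy, and that the transition state should sit near the middle of the path. The forecaster inferred the height of the barrier from the general behaviour of conjugated four-membered ring openings.

What follows is electronic energy at B3LYP-D3(BJ)/def2-SVP in the gas phase wherever nothing else is named, with each barrier counted from the minimum at the reactant end of the path. The bond orders are of Wiberg's kind, in the IAO basis.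

The bond to watch along the path is C8-C5. At 3% of the stretch of the path in which the bonds change the electronic energy at B3LYP-D3(BJ)/def2-SVP in the gas phase is 7.3 kcal/mol above the minimum at the reactant end of the path, with C8-C5 at 1.67 Å (bond order 0.87).

Where does the transition state lie? The transition state comes at 56% of the stretch of the path in which the bonds change. The blind forecast that the transition state would be central holds: judged by how far the bond changes have come, the transition state is central.

The climb to that transition state is a barrier in electronic energy above the minimum at the reactant end of the path at B3LYP-D3(BJ)/def2-SVP in the gas phase that comes to 26.4 kcal/mol. Beside it stands a barrier in electronic energy above the minimum at the reactant end of the path at ωB97M-V/def2-TZVP//B3LYP-D3(BJ)/def2-SVP in the gas phase that comes to 29.5 kcal/mol. On the height of that climb, the blind forecast of 29.0 kcal/mol for the barrier in electronic energy above the minimum at the reactant end of the path at B3LYP-D3(BJ)/def2-SVP in the gas phase was 2.6 kcal/mol too high. For the shape of the path, the blind forecast that the path would run in one stage holds: the path has a single stage.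

On the far side of the transition state, the bond to look at is again C8-C5. At 74% of the stretch of the path in which the bonds change the electronic energy at B3LYP-D3(BJ)/def2-SVP in the gas phase is 22.5 kcal/mol above the minimum at the reactant end of the path, with C8-C5 at 2.24 Å (bond order 0.25).

At 74% of that stretch the path is not yet at its end: the energy there lies 22.5 kcal/mol above the minimum at the product end of the path. For the whole step the calculation gives a reaction energy in electronic energy between the minima at the two ends of the path at B3LYP-D3(BJ)/def2-SVP in the gas phase that comes to 0.0 kcal/mol.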